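How high is the barrier of the step below, and which numbers can one and the same saddle point carry as that barrier?

The reactant `C[SiH:1](C)[CH2:8]/[CH:6]=[CH:3]/Cl` has a silicon atom, Si1, that carries two methyl groups and a hydrogen and is bonded to the methylene carbon C8. Next to C8 stands C6, which is double-bonded to C3, and C3 bears the chlorine. The product `C[SiH:1](C)[C@H:3](Cl)[CH:6]=[CH2:8]` has Si1 on C3, so C3 now carries both silicon and chlorine, while C8 has become a methylene end double-bonded to C6. Reading the two drawings against each other, Si1-C3 forms and Si1-C8 breaks. In the same step, C8-C6 rises to a double bond and C6-C3 drops to a single bond. The step drawn here, read from left to right, is a 1,3-silyl shift of an allylsilane.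

Three questions are open. How high is the saddle point that separates these two structures? Does that height change when the same geometries are taken to other levels? Where does the step end, measured from its start?

A height needs a convention, and here it is this: energies are given in electronic energy at ωB97M-V/def2-TZVP//B3LYP-D3(BJ)/def2-SVP in the gas phase and a barrier is counted from the reactant at its lowest located minimum, unless something else is named. Counted in that way, the calculation assigns the step a barrier of 50.4 kcal/mol at ωB97M-V/def2-TZVP//B3LYP-D3(BJ)/def2-SVP in the gas phase, in electronic energy, above the reactant at its lowest located minimum.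

Now the second question, with the geometries held fixed. On the geometries optimised at B3LYP-D3(BJ)/def2-SVP, the saddle point's and those of the minima on both sides, the barrier in electronic energy above the reactant at its lowest located minimum in the gas phase comes to 52.3 kcal/mol at B3LYP-D3(BJ)/def2-SVP, 52.2 kcal/mol at B3LYP-D3(BJ)/6-31G(d), 51.0 kcal/mol at B3LYP-D3(BJ)/def2-TZVP and 50.4 kcal/mol at ωB97M-V/def2-TZVP. Two of these values can be taken as a pair: from B3LYP-D3(BJ)/def2-SVP to B3LYP-D3(BJ)/6-31G(d)//B3LYP-D3(BJ)/def2-SVP the barrier, counted from the reactant at its lowest located minimum, moves by 0.1 kcal/mol: the two values count as about the same; both barriers are in electronic energy in the gas phase. A second pair starts from the same value: from B3LYP-D3(BJ)/def2-SVP to B3LYP-D3(BJ)/def2-TZVP//B3LYP-D3(BJ)/def2-SVP the barrier, counted from the reactant at its lowest located minimum, falls by 1.3 kcal/mol; both barriers are in electronic energy in the gas phase.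

That leaves the third question, the far end of the path. The step has a reaction energy of 1.1 kcal/mol at B3LYP-D3(BJ)/def2-SVP in the gas phase, in electronic energy, between the minima at the two ends of the path. The path closes with a reaction energy of 1.5 kcal/mol at ωB97M-V/def2-TZVP//B3LYP-D3(BJ)/def2-SVP in the gas phase, in electronic energy, between the minima at the two ends of the path.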